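In `COC(=O)[c:4]1c(=O)o[cH:6][cH:7][cH:5]1` the ester group sits on C4, which is also bonded to the lactone carbonyl carbon, while C6, at the other end of the carbon stretch C4, C5, C7, C6, is bonded to the ring oxygen. In `C[C:9](Br)=[CH2:3]` C9 bears a methyl group and the bromine, and C3 is a methylene end. The reaction as drawn is `COC(=O)[c:4]1c(=O)o[cH:6][cH:7][cH:5]1.C[C:9](Br)=[CH2:3]>>COC(=O)[C@@:4]12C(=O)O[C@@H:6]([CH:7]=[CH:5]1)[C@:9](C)(Br)[CH2:3]2`. As drawn, from left to right, this step is a Diels-Alder reaction of a 2-pyrone with an alkene. Two bonds form, C4-C3 and C6-C9. C5-C7 rises to a double bond, while C4-C5, C7-C6 and C3-C9 drop to single bonds.

The forecaster reasoned that the ester and the lactone carbonyl would draw density from the ring and that the methyl and the bromine would give little push. The pairing should be mediocre, so the barrier should stand above that of a well matched pair. The forecaster reasoned that the methylene end C3 should attack first and that the fully substituted C9 should lag, so C4-C3 would change before C6-C9. The forecaster thought that the ring would give up its conjugation on reacting, so the transition state should be central. The gap between the two bonds should stay too moderate to open a second stage, so the path should run in one stage.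

Along the path, energies are given in electronic energy at B3LYP-D3(BJ)/def2-SVP in the gas phase, unless something else is named, and a barrier is counted from the complex of the two partners. Bond orders are Wiberg bond orders in the IAO basis and charges are IAO charges. Where does the transition state lie? The transition state comes at 47% of the stretch of the path in which the bonds change. The blind forecast that the transition state would be central holds: judged by how far the bond changes have come at the transition state, 40% on average (under 40% early, over 60% late), the transition state is central; the per cent of the stretch says where it lies on the way, which is another measure. C4-C3 and C6-C9 are the bonds to look at there: at 47% of the stretch of the path in which the bonds change the electronic energy at B3LYP-D3(BJ)/def2-SVP in the gas phase is 28.3 kcal/mol above the complex of the two partners, with C4-C3 at 2.23 Å (bond order 0.37), C6-C9 at 2.17 Å (0.39).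

How high is the climb? It comes out as a barrier of 30.4 kcal/mol in electronic energy above the complex of the two partners at ωB97M-V/def2-TZVP//B3LYP-D3(BJ)/def2-SVP in the gas phase. Beside it stands a barrier of 28.3 kcal/mol in electronic energy above the complex of the two partners at B3LYP-D3(BJ)/def2-SVP in the gas phase. The blind forecast of 22.0 kcal/mol for the barrier in electronic energy above the complex of the two partners at B3LYP-D3(BJ)/def2-SVP in the gas phase came out 6.3 kcal/mol too low.

Do C4-C3 and C6-C9 change together or one after the other? The blind forecast that C4-C3 would change before C6-C9 along the path stays open: the calculation does not settle it. C4-C3 reaches half of its change at 54% of the stretch of the path in which the bonds change, and C6-C9 reaches half of its change at 53% of that stretch. As for the shape of the path, the blind forecast that the path would run in one stage holds: the path has a single stage.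

On the far side of the saddle point, the bonds to look at are again C4-C3 and C6-C9: at 97% of the stretch of the path in which the bonds change the electronic energy at B3LYP-D3(BJ)/def2-SVP in the gas phase is 4.7 kcal/mol below the complex of the two partners, with C4-C3 at 1.75 Å (bond order 0.87), C6-C9 at 1.63 Å (0.92). The point at 97% of that stretch is not the path's end: its energy stands 10.2 kcal/mol above the minimum at the product end of the path. The calculation gives a -14.9 kcal/mol reaction energy in electronic energy between the minima at the two ends of the path at B3LYP-D3(BJ)/def2-SVP in the gas phase. This step's reaction energy is better taken from ωB97M-V/def2-TZVP, which on the same geometries gives -22.8 kcal/mol.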